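`Clc1ccc([N:1]=[N+:2]=[N-:4])cc1.C[C:9]#[CH:3]`

Which quantity goes with the barrier when the group on C9 of a terminal alkyne is varied in its cycloaddition to an aryl azide?

Start from the reaction as drawn for the methyl member: `Clc1ccc([N:1]=[N+:2]=[N-:4])cc1.C[C:9]#[CH:3]>>C[c:9]1[n:4][n:2][n:1](-c2ccc(Cl)cc2)[cH:3]1`. The azide `[N-:4]=[N+:2]=[N:1]c1ccc(Cl)cc1` is the same in all four members. Its N1 carries the chlorophenyl ring, N2 is the central nitrogen with the formal plus charge, and N4 is the terminal nitrogen with the formal minus charge. On the alkyne, C3 bears hydrogen and C9 bears the group that varies. Two bonds form in every member, N1-C3 and N4-C9. The product `C[c:9]1[cH:3][n:1](-c2ccc(Cl)cc2)[n:2][n:4]1` carries a five-membered ring of three nitrogens and two carbons. The chlorophenyl ring remains on N1 there, and the varied group remains on C9.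

The members differ in one place, the group on C9, and that group stands directly on a reacting atom. Two of the alkynes, `[CH:3]#[C:9]C` for methyl and `[CH:3]#[C:9]CC` for ethyl, join C9 to a saturated carbon. In `[CH:3]#[C:9]SC`, the methylthio member, a sulfur atom is bonded to C9. In `[CH:3]#[C:9]c1cccs1`, the 2-thienyl member, a ring carbon is bonded to C9, and sulfur is the next atom along that ring. By the atom bonded to C9, methyl, ethyl and 2-thienyl form one group, and methylthio stands by itself.

How high are the barriers? The level is ωB97M-V/def2-TZVP//B3LYP-D3(BJ)/def2-SVP in the gas phase, the energies are given in electronic energy and a barrier is counted from the separated molecules, unless something else is named. For the first pair, the barrier in electronic energy above the separated molecules at ωB97M-V/def2-TZVP//B3LYP-D3(BJ)/def2-SVP in the gas phase for the methylthio member, 18.8 kcal/mol, is lower than that for the methyl member, 20.9 kcal/mol. For the second pair, the barrier in electronic energy above the separated molecules at ωB97M-V/def2-TZVP//B3LYP-D3(BJ)/def2-SVP in the gas phase for the ethyl member, 20.2 kcal/mol, and that for the 2-thienyl member, 19.8 kcal/mol, are about the same. The spread comes out as a range of 2.1 kcal/mol between the lowest and the highest value of the barrier in electronic energy above the separated molecules at ωB97M-V/def2-TZVP//B3LYP-D3(BJ)/def2-SVP in the gas phase in the series.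

Does the reaction energy change along with the barrier? In rising order of the reaction energy in electronic energy between the separate, relaxed molecules of the two sides at ωB97M-V/def2-TZVP//B3LYP-D3(BJ)/def2-SVP in the gas phase: the 2-thienyl member, -71.7 kcal/mol, and the ethyl member, -71.2 kcal/mol, and the methylthio member, -71.0 kcal/mol, and the methyl member, -70.8 kcal/mol, about the same.

Now the transition state. For this point on the path, charges are IAO charges and bond orders are Wiberg bond orders in the IAO basis, at B3LYP-D3(BJ)/def2-SVP. How far have the two new bonds come? The transition state is early in all four members. Take the methyl member: N1-C3 has made 22% of its change in bond order at the transition state of the methyl member, and N4-C9 has made 23% of its change in bond order. At the transition state of the methyl member, N4-C9 and N1-C3 are about equally far along. In the methylthio member, N1-C3 has made 24% of its change in bond order at the transition state of the methylthio member, and N4-C9 has made 21% of its change in bond order. At the transition state of the methylthio member, N1-C3 and N4-C9 are about equally far along.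

What are the two distances across the series? For the bond to the carbon that bears hydrogen, in rising order of the length of N1-C3 at the transition state: the methylthio member, 2.15 Å, and the 2-thienyl member, 2.17 Å, about the same; the methyl member, 2.21 Å, and the ethyl member, 2.22 Å, about the same. For the bond to the carbon that bears the varied group, in rising order of the length of N4-C9 at the transition state: the ethyl member, 2.14 Å, and the methyl member, 2.15 Å, about the same; the 2-thienyl member, 2.23 Å, and the methylthio member, 2.23 Å, about the same. Does the N4-C9 distance go along with the barrier?

Among the four members, in every pair that differs in both, the lower barrier in electronic energy above the separated molecules at ωB97M-V/def2-TZVP//B3LYP-D3(BJ)/def2-SVP in the gas phase goes with the longer N4-C9 distance at the transition state.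

Now C9 itself, the atom that carries the varied group: what charge does it hold at the transition state? In rising order of the charge on C9 at the transition state: the methylthio member, -0.21 e; the 2-thienyl member, -0.05 e; the ethyl member, -0.02 e, and the methyl member, -0.02 e, about the same. Does the charge on C9 go along with the barrier?

Among the four members, in every pair that differs in both, the lower barrier in electronic energy above the separated molecules at ωB97M-V/def2-TZVP//B3LYP-D3(BJ)/def2-SVP in the gas phase goes with the more negative charge on C9 at the transition state.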